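`C[O:3][C:8][CH2:1]c1ncco1`

The bonds to be made and broken, H1-C8 and H1-C1 respectively, belong to the reaction `C[O:3][C:8][CH2:1]c1ncco1>>C[O:3]/[CH:8]=[CH:1]\c1ncco1`. The step drawn here, read from left to right, is a 1,2-shift of hydrogen in a singlet carbene. The reactant is a carbene: its divalent carbon C8 bears no hydrogen and has two neighbours, C1 and O3, the oxygen of a methoxy group. C1 is a methylene carbon that carries H1, a second hydrogen and an oxazole ring, attached through the ring carbon lying between the ring nitrogen and the ring oxygen. H1 passes from C1 to C8, and C1-C8, a single bond in the reactant, rises to a double bond. The product is an enol ether. Its C8 bears O3, the former H1 and the double bond to C1, while C1 keeps one hydrogen and the oxazole ring. As drawn, the methoxy group and the ring stand on the same side of that double bond. The geometries come from B3LYP-D3(BJ)/def2-SVP and stay the same at both levels; the energies are electronic, in the gas phase; by reaction energy is meant the difference between the reactant and the product, each at its lowest located minimum. At M06-2X/def2-TZVP this step's reaction energy is -52.7 kcal/mol; at ωB97M-V/def2-TZVP it is -50.5 kcal/mol; the shift is +2.2 kcal/mol. For this class (117 counted steps), the median shift is +2.5 kcal/mol, with eight of ten between +1.8 kcal/mol and +3.1 kcal/mol; this step, one of those counted, lies inside that span. As to a further step of the class, the reaction energy at ωB97M-V/def2-TZVP is estimated as the one at M06-2X/def2-TZVP plus 2.5 kcal/mol; the margin is 0.7 kcal/mol, as far as that span reaches from the median; what the margin covers is the shift's spread among the counted steps, not the error of either level. Worked on this step, -52.7 kcal/mol plus 2.5 kcal/mol makes -50.2 kcal/mol, where ωB97M-V/def2-TZVP gives -50.5 kcal/mol, 0.3 kcal/mol away, inside the margin.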